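The 4-chlorophenyl member: `Clc1ccc([CH2:6]/[CH:3]=[CH:5]\[CH:9]=[CH:4]/[CH:11]=[CH2:2])cc1>>Clc1ccc(/[CH:6]=[CH:3]/[CH:5]=[CH:9]\[CH:4]=[CH:11]/[CH3:2])cc1`

The tert-butyl member: `CC(C)(C)[CH2:6]/[CH:3]=[CH:5]\[CH:9]=[CH:4]/[CH:11]=[CH2:2]>>CC(C)(C)/[CH:6]=[CH:3]/[CH:5]=[CH:9]\[CH:4]=[CH:11]/[CH3:2]`

The pair shown is made of two reactions of a single class: from left to right as drawn, a [1,7]-sigmatropic hydrogen shift each time.

One group separates the two: the 4-chlorophenyl member has a 4-chlorophenyl ring where the tert-butyl member has a tert-butyl group. On the left-hand side of each reaction stands an open chain of seven carbons, running C6, C3, C5, C9, C4, C11, C2. C6 is saturated there and carries H6, the changed group and C3, while C2 is a methylene end. On the right-hand side stands the isomer with the former H6 on C2, now a methyl end, and with C6 as an alkene carbon. For both members, H6-C2 forms and H6-C6 breaks. C6-C3, C5-C9 and C4-C11 each rise to a double bond; C3-C5, C9-C4 and C11-C2 each drop to a single bond. The changed group sits directly on C6 on both sides, which puts it on an atom whose bonds change and at the opposite end of the chain from C2. The 4-chlorophenyl ring is attached through the ring carbon across from its chlorine, the tert-butyl group through its quaternary carbon.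

Lower means more negative or less positive, and a lower member is named only where the two differ by more than 1.0 kcal/mol; gas phase and electronic energy are common to the four reaction energies; right-hand side less left-hand side, taken between the reactant and the product, each at its lowest located minimum: that is either member's reaction energy; structures are not part of the comparison: reactants and products are those optimised at B3LYP-D3(BJ)/def2-SVP for both levels.

The 4-chlorophenyl member has a reaction energy of -8.8 kcal/mol at B3LYP/def2-SVP, the tert-butyl member one of -4.1 kcal/mol: a difference of 4.7 kcal/mol, and the 4-chlorophenyl member lies lower.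

At B3LYP-D3(BJ)/def2-SVP, -7.8 kcal/mol is computed as the reaction energy of the 4-chlorophenyl member, -2.5 kcal/mol as that of the tert-butyl member: the 4-chlorophenyl member is lower in reaction energy by 5.3 kcal/mol.

The difference, the tert-butyl member's reaction energy less the 4-chlorophenyl member's, is itself a reaction energy: that of a formal exchange, the tert-butyl member's reaction run forwards and the 4-chlorophenyl member's run backwards.

Putting B3LYP-D3(BJ)/def2-SVP in place of B3LYP/def2-SVP shifts the 4-chlorophenyl member's reaction energy by +1.0 kcal/mol and the tert-butyl member's by +1.6 kcal/mol; the difference between the two changes by 0.6 kcal/mol, from +4.7 kcal/mol to +5.3 kcal/mol.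

The count for this class covers 164 pairs built from 66 reactions: by size, reaction energies shift by 1.1 kcal/mol in the median and differences change by 0.3 kcal/mol; eight in ten differences change by no more than 0.7 kcal/mol; a lower member can be named at B3LYP/def2-SVP in 92 pairs: at B3LYP-D3(BJ)/def2-SVP the same member is lower in 82, the other in none, and the call is too close in 10; this pair is part of that count.

On a further pair from this class, no correction is applied: the difference at B3LYP/def2-SVP is taken over at B3LYP-D3(BJ)/def2-SVP, and eight times out of ten that misses by 0.7 kcal/mol or less; the ranking is kept in 82 of 92 ranked pairs; the 0.3 kcal/mol of a difference compares with 1.1 kcal/mol for a reaction energy on its own: at least double; the 0.7 kcal/mol reflects how the differences scatter, not how accurate either level is.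

This pair: a change of 0.6 kcal/mol in the difference, within the 0.7 kcal/mol that covers eight pairs in ten; and the 4-chlorophenyl member keeps the lower reaction energy from B3LYP/def2-SVP to B3LYP-D3(BJ)/def2-SVP.

How often such an estimate holds was counted on some computed cases of the class; for further cases it may hold less often.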